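Bonds to make, reading `C=C[C:3]#[N+:7][O-:2].CC(C)(C)[C:9]#[CH:4]>>C=C[c:3]1[n:7][o:2][cH:4][c:9]1C(C)(C)C`: C3-C9 and O2-C4, two new bonds. No pair of bonded atoms comes apart as drawn: N7-O2, C3-N7 and C9-C4 are all still present in the product, as bonds of its ring. C3 carries the vinyl group and is triple-bonded to N7, which bears the positive formal charge; O2 sits on N7 and bears the negative one. On the other partner, C9 carries the tert-butyl group and is triple-bonded to C4, the terminal carbon with its hydrogen. Joining C3 to C9 and O2 to C4 gives a five-membered ring in the product, running C3, N7, O2, C4, C9, with the vinyl group on C3 and the tert-butyl group on C9. The product side has no formal charges.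

The step drawn here, read from left to right, is a 1,3-dipolar cycloaddition of a nitrile oxide to an alkyne.

The saddle point and the minima on both sides were optimised at B3LYP-D3(BJ)/def2-SVP, and at the saddle point the reacting atoms form a ring of five atoms. The other two levels are single points on those geometries. What are the barrier and the reaction energy at the geometry's own level? And how far do they differ at each of the other two levels?

Energies are given in electronic energy at B3LYP-D3(BJ)/def2-SVP in the gas phase and a barrier is counted from the separated molecules, unless something else is named. For this step the calculation finds a barrier of 15.1 kcal/mol above the separated molecules, in electronic energy at B3LYP-D3(BJ)/def2-SVP in the gas phase. From reactants to product, the step has a -77.1 kcal/mol reaction energy between the separate, relaxed molecules of the two sides, in electronic energy at B3LYP-D3(BJ)/def2-SVP in the gas phase.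

Now M06-2X/def2-TZVP, the first of the single points. On the optimised geometries the step has a barrier of 23.1 kcal/mol above the separated molecules, in electronic energy at M06-2X/def2-TZVP//B3LYP-D3(BJ)/def2-SVP in the gas phase. For reactants and product, the single points give a -75.4 kcal/mol reaction energy between the separate, relaxed molecules of the two sides, in electronic energy at M06-2X/def2-TZVP//B3LYP-D3(BJ)/def2-SVP in the gas phase. Set against B3LYP-D3(BJ)/def2-SVP, M06-2X/def2-TZVP//B3LYP-D3(BJ)/def2-SVP raises the barrier, counted from the separated molecules, by 8.0 kcal/mol; both barriers are in electronic energy in the gas phase.

Then PBE0-D3(BJ)/def2-TZVP, on those geometries again. Here the saddle point stands at a barrier of 17.9 kcal/mol above the separated molecules, in electronic energy at PBE0-D3(BJ)/def2-TZVP//B3LYP-D3(BJ)/def2-SVP in the gas phase. The two sides of the step come out with a -80.1 kcal/mol reaction energy between the separate, relaxed molecules of the two sides, in electronic energy at PBE0-D3(BJ)/def2-TZVP//B3LYP-D3(BJ)/def2-SVP in the gas phase. Set against B3LYP-D3(BJ)/def2-SVP, PBE0-D3(BJ)/def2-TZVP//B3LYP-D3(BJ)/def2-SVP raises the barrier, counted from the separated molecules, by 2.8 kcal/mol; both barriers are in electronic energy in the gas phase.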